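`N#CC[N:9]=[N+:6]=[N-:2].COC(=O)C[C:7]#[CH:4]>>COC(=O)C[c:7]1[n:9](CC#N)[n:6][n:2][cH:4]1`

`N#Cc1ccc([N:9]=[N+:6]=[N-:2])cc1.COC(=O)C[C:7]#[CH:4]>>COC(=O)C[c:7]1[n:9](-c2ccc(C#N)cc2)[n:6][n:2][cH:4]1`

One class holds both reactions shown: taken from left to right as drawn, either one is a 1,3-dipolar cycloaddition of an azide to an alkyne.

The single change between the two reactions is the group on N9: the cyanomethyl member has a cyanomethyl group there, the 4-cyanophenyl member a 4-cyanophenyl group. On the left-hand side of each stand two separate molecules. One is the organic azide, a chain of three nitrogens, N9, N6 and N2, drawn with a positive charge on N6 and a negative charge on N2. The other is a terminal alkyne: C4 carries a hydrogen, and C7 carries a methylene linked to a methyl ester. On the right-hand side of each stands one molecule, built on a five-membered ring with three nitrogens and two carbons. Two new bonds are there that the left-hand side lacks: N9-C7 forms, and N2-C4 forms. The triple bond between C7 and C4 is gone, and those two atoms remain joined by a ring bond. The two formal charges are gone as well, and N6 and N2 stay bonded inside the ring. The changed group is bonded to N9 on both sides, directly on an atom whose bonds change: on the left at the end of the azide chain, on the right on a ring nitrogen next to C7. In the cyanomethyl member a methylene stands between N9 and the cyano group. In the 4-cyanophenyl member a benzene ring stands there, with the cyano group at the ring position opposite the carbon bonded to N9.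

At neither level is a structure relaxed again: reactants and products stand as optimised at B3LYP-D3(BJ)/def2-SVP; both reaction energies are defined alike: the difference between the separate, relaxed molecules of the two sides, with the left-hand side subtracted; neither the kind of energy nor the medium changes: each number is an electronic reaction energy in the gas phase; reaction energies are ranked with their signs, the more negative being the lower, and not ranked at 1.0 kcal/mol or less apart.

The cyanomethyl member's reaction energy at M06-2X/def2-TZVP amounts to -74.9 kcal/mol, the 4-cyanophenyl member's to -68.0 kcal/mol; the difference comes to 6.9 kcal/mol, and the lower value belongs to the cyanomethyl member.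

At ωB97M-V/def2-TZVP the reaction energy of the cyanomethyl member is -78.2 kcal/mol and that of the 4-cyanophenyl member -72.2 kcal/mol: the cyanomethyl member is lower in reaction energy by 6.0 kcal/mol.

Subtracting the cyanomethyl member's reaction energy from the 4-cyanophenyl member's gives the energy of a formal exchange: the 4-cyanophenyl member's reaction forwards, the cyanomethyl member's backwards.

On going from M06-2X/def2-TZVP to ωB97M-V/def2-TZVP the reaction energy of the cyanomethyl member shifts by -3.3 kcal/mol, the one of the 4-cyanophenyl member by -4.2 kcal/mol; that takes the difference from +6.9 kcal/mol to +6.0 kcal/mol: a change of 0.9 kcal/mol.

In this class, where 697 pairs of 504 reactions are counted, a reaction energy shifts by 3.5 kcal/mol in the median, a difference by 0.2 kcal/mol (sizes only); eight in ten differences change by 0.4 kcal/mol at most; of 469 pairs with a lower member at M06-2X/def2-TZVP, that member is still the lower at ωB97M-V/def2-TZVP in 432, the other one in none, and the call is too close in 37; the pairs counted for the class include this pair.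

For one more pair from the class, the difference at M06-2X/def2-TZVP serves as the estimate at ωB97M-V/def2-TZVP, to within 0.4 kcal/mol eight times out of ten; the lower member stays the lower in 432 of 469 pairs that can be ranked; for a single reaction energy the median shift is 3.5 kcal/mol: at least twice a difference's 0.2 kcal/mol; what is measured is the change of level, not the error of either level.

This pair: a change of 0.9 kcal/mol in the difference, outside the 0.4 kcal/mol that covers eight pairs in ten; and the cyanomethyl member keeps the lower reaction energy from M06-2X/def2-TZVP to ωB97M-V/def2-TZVP.

How often such an estimate holds was counted on some computed cases of the class; for further cases it may hold less often.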